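For the step `CC(=O)N1[CH2:5][CH:1]=[C:7](c2ccc(C#N)cc2)[CH2:6]1>>CC(=O)n1[cH:5][cH:1][c:7](-c2ccc(C#N)cc2)[cH:6]1.[H][H]`, how high is the barrier at each of the four levels of theory, and what separates each barrier from the one at the level of the geometry?

The answer starts from the bonds: H5-H6 forms, while H5-C5 and C6-H6 break. In the drawn reactant, H5 is bonded to C5 and H6 to C6. Both of these carbons are ring neighbours of the nitrogen, which carries the acetyl group. The ring has five atoms: the nitrogen, C5, C1, C7 and C6. C1 and C7 share the one double bond of the ring, and C7 bears the phenyl ring with its cyano group. In the product ring, C5 and C6 each keep one hydrogen. C5-C1 rises to a double bond, C7-C6 rises to a double bond, and C1-C7 drops to a single bond. The step drawn here, read from left to right, is a loss of dihydrogen from a five-membered ring (a 1,4-elimination across the ring).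

The saddle point of this step and the minima on both sides were optimised at B3LYP-D3(BJ)/def2-SVP in the gas phase. Every other level is a single point on those geometries. What does the climb from the reactant to the saddle point cost at each level? What energy separates the two sides of the step? By how much does each single-point barrier differ from the barrier at the level of the geometry?

What follows is electronic energy at B3LYP-D3(BJ)/def2-SVP in the gas phase, with each barrier counted from the reactant at its lowest located minimum, wherever nothing else is named. The barriers begin with the level of the geometry, and the calculation gives a 57.9 kcal/mol barrier at B3LYP-D3(BJ)/def2-SVP in the gas phase, in electronic energy, above the reactant at its lowest located minimum. The remaining levels are taken by name: the other basis set comes first, then the two other functionals. The first single point yields a 60.7 kcal/mol barrier at B3LYP-D3(BJ)/6-31G(d)//B3LYP-D3(BJ)/def2-SVP in the gas phase, in electronic energy, above the reactant at its lowest located minimum. The second single point yields a 61.8 kcal/mol barrier at M06-2X/def2-TZVP//B3LYP-D3(BJ)/def2-SVP in the gas phase, in electronic energy, above the reactant at its lowest located minimum. For the third, the figure is a 60.4 kcal/mol barrier at ωB97M-V/def2-TZVP//B3LYP-D3(BJ)/def2-SVP in the gas phase, in electronic energy, above the reactant at its lowest located minimum.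

Now the energy between the two sides, with the reactant on one side and the product ring and dihydrogen as separate molecules on the other. The level of the geometry gives a 15.6 kcal/mol reaction energy at B3LYP-D3(BJ)/def2-SVP in the gas phase, in electronic energy, between the separate, relaxed molecules of the two sides. The first single point yields a 16.8 kcal/mol reaction energy at B3LYP-D3(BJ)/6-31G(d)//B3LYP-D3(BJ)/def2-SVP in the gas phase, in electronic energy, between the separate, relaxed molecules of the two sides. The second comes to a 15.1 kcal/mol reaction energy at M06-2X/def2-TZVP//B3LYP-D3(BJ)/def2-SVP in the gas phase, in electronic energy, between the separate, relaxed molecules of the two sides. For the third, the figure is a 16.8 kcal/mol reaction energy at ωB97M-V/def2-TZVP//B3LYP-D3(BJ)/def2-SVP in the gas phase, in electronic energy, between the separate, relaxed molecules of the two sides.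

The last question concerns the shifts in the barrier, taken in the same order of levels. For the other basis set, going from B3LYP-D3(BJ)/def2-SVP to B3LYP-D3(BJ)/6-31G(d)//B3LYP-D3(BJ)/def2-SVP, in electronic energy in the gas phase, raises the barrier, counted from the reactant at its lowest located minimum, by 2.8 kcal/mol. For the next level, going from B3LYP-D3(BJ)/def2-SVP to M06-2X/def2-TZVP//B3LYP-D3(BJ)/def2-SVP, in electronic energy in the gas phase, raises the barrier, counted from the reactant at its lowest located minimum, by 3.9 kcal/mol. For the remaining level, going from B3LYP-D3(BJ)/def2-SVP to ωB97M-V/def2-TZVP//B3LYP-D3(BJ)/def2-SVP, in electronic energy in the gas phase, raises the barrier, counted from the reactant at its lowest located minimum, by 2.5 kcal/mol.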